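Start with what is drawn. The azide `[N-:3]=[N+:6]=[N:2]c1ccc(Cl)cc1` carries a para-chlorophenyl ring on N2, with N6 in the middle and N3 at the free end. The alkene `[CH2:8]=[CH:9]COC` has a bare methylene end at C8, and C9 bears a methoxymethyl group. In the product `COC[C@H:9]1[CH2:8][N:2](c2ccc(Cl)cc2)[N:6]=[N:3]1` the atoms N2, N6, N3, C9 and C8 make up a five-membered ring. N2-C8 forms and N3-C9 forms, and C8-C9 and N2-N6 each drop to a single bond.

From these structures the forecaster reasoned that neither partner is strongly activated. It thought that the chlorine on the aryl ring would pull only mildly on the azide, and that the ether group would leave the alkene behaving like a plain terminal olefin. The climb was therefore expected to lie toward the upper-middle of what unactivated partners of this kind would need. For the energy released, the forecaster argued that trading two pi bonds for two sigma bonds should pay well, but that the azide would give up some stabilisation and that the nitrogen-rich ring would be weakly bound.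

Before any energy, the convention: the level is ωB97M-V/def2-TZVP//B3LYP-D3(BJ)/def2-SVP in the gas phase and the energies are given in electronic energy, unless something else is named; a barrier is counted from the separated molecules. For this saddle point the calculation gives a barrier of 19.9 kcal/mol in electronic energy above the separated molecules at ωB97M-V/def2-TZVP//B3LYP-D3(BJ)/def2-SVP in the gas phase. On that climb, the blind forecast of 22.0 kcal/mol for the barrier in electronic energy above the separated molecules at ωB97M-V/def2-TZVP//B3LYP-D3(BJ)/def2-SVP in the gas phase came out 2.1 kcal/mol too high. The ring closure comes with a -32.6 kcal/mol reaction energy in electronic energy between the separate, relaxed molecules of the two sides at ωB97M-V/def2-TZVP//B3LYP-D3(BJ)/def2-SVP in the gas phase. The blind forecast of -28.0 kcal/mol for the reaction energy in electronic energy between the separate, relaxed molecules of the two sides at ωB97M-V/def2-TZVP//B3LYP-D3(BJ)/def2-SVP in the gas phase came out 4.6 kcal/mol too high.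

The same saddle point can also be counted from another starting point. Once azide and alkene have settled against each other, one finds a barrier of 22.1 kcal/mol in electronic energy above the complex of the two partners at ωB97M-V/def2-TZVP//B3LYP-D3(BJ)/def2-SVP in the gas phase.

Next comes the choice of method on fixed geometries: the barrier in electronic energy above the separated molecules in the gas phase, always with the saddle point and the minima on both sides as optimised at B3LYP-D3(BJ)/def2-SVP, comes to 13.9 kcal/mol at B3LYP-D3(BJ)/def2-SVP, 17.1 kcal/mol at B3LYP-D3(BJ)/def2-TZVP, 14.1 kcal/mol at PBE0-D3(BJ)/def2-SVP, 18.1 kcal/mol at ωB97X-D/def2-SVP and 19.9 kcal/mol at ωB97M-V/def2-TZVP. Changing only the basis set, going from B3LYP-D3(BJ)/def2-SVP to B3LYP-D3(BJ)/def2-TZVP//B3LYP-D3(BJ)/def2-SVP, in electronic energy in the gas phase, raises the barrier, counted from the separated molecules, by 3.2 kcal/mol. Changing only the functional, going from B3LYP-D3(BJ)/def2-SVP to ωB97X-D/def2-SVP//B3LYP-D3(BJ)/def2-SVP, in electronic energy in the gas phase, raises the barrier, counted from the separated molecules, by 4.2 kcal/mol.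

The surroundings come at the end. For the polar medium, going from the gas phase to a conductor-like polarizable continuum model of acetonitrile at B3LYP-D3(BJ)/def2-SVP, in electronic energy, moves the barrier, counted from the separated molecules, by 0.9 kcal/mol, which counts as about the same. For the other one, going from the gas phase to a conductor-like polarizable continuum model of toluene at B3LYP-D3(BJ)/def2-SVP, in electronic energy, moves the barrier, counted from the separated molecules, by 0.5 kcal/mol, which counts as about the same.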